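Look at the two molecules and start with what sits on each reacting atom. Take `C[C:2]#[N+:5][CH2-:1]`. C2 carries a methyl group and is joined to N5, and N5 is joined to C1, a methylene end that bears the formal negative charge. The formal positive charge stands on N5. Now take `C[C:4](Oc1ccccc1)=[CH2:6]`. C4 carries two groups, a methyl and a phenoxy, with the oxygen bonded straight to it. C6, its partner in the double bond, is a methylene end with no group at all.

What must happen? Each product as drawn holds a five-membered ring, and two new bonds close it. Two pairings of the ends are open to you. In one, C2-C4 and C1-C6 form, and you get the substituted carbon at substituted carbon path: `C[C:2]#[N+:5][CH2-:1].C[C:4](Oc1ccccc1)=[CH2:6]>>C[C:2]1=[N:5][CH2:1][CH2:6][C@:4]1(C)Oc1ccccc1`. In the other, C2-C6 and C1-C4 form, and you get the substituted carbon at unsubstituted carbon path: `C[C:2]#[N+:5][CH2-:1].C[C:4](Oc1ccccc1)=[CH2:6]>>C[C:2]1=[N:5][CH2:1][C@:4](C)(Oc2ccccc2)[CH2:6]1`. On both paths C4-C6 drops to a single bond and C2-N5 drops to a double bond. Compare the neighbours of C4 in the two products. It is bonded to C2 and C6 in one, and to C1 and C6 in the other.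

What would a forecaster say from the drawings alone? The forecaster reasoned that C1 would be the nucleophilic end and that C2 would be the electrophilic end, but was probably mistaken, as the nucleophilic end of such a nitrile ylide is usually the nitrile carbon, here C2. It argued that the phenoxy oxygen would donate into the double bond. It reasoned that C6 would then be nucleophilic and that C4 would be the site for a nucleophile. From those premises, the forecaster expected that the best match of polarities would put C1 on C4 and C2 on C6. It thought that the oxygen lone pair would also stabilise charge on C4. The forecaster judged that C2-C4 would be a poor encounter of two substituted centres. The forecaster expected that the substituted carbon at unsubstituted carbon path would have the lower barrier.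

The level is ωB97M-V/def2-TZVP//B3LYP-D3(BJ)/def2-SVP in the gas phase and the energies are given in electronic energy, unless something else is named; a barrier is counted from the separated molecules. The blind forecast that the substituted carbon at unsubstituted carbon path would have the lower barrier does not hold: the barrier in electronic energy above the separated molecules at ωB97M-V/def2-TZVP//B3LYP-D3(BJ)/def2-SVP in the gas phase on the substituted carbon at unsubstituted carbon path, 11.0 kcal/mol, and that on the substituted carbon at substituted carbon path, 10.0 kcal/mol, are about the same.

What do the two saddle points look like? Charges are IAO charges and bond orders are Wiberg bond orders in the IAO basis, at B3LYP-D3(BJ)/def2-SVP. Begin with the new bonds: the optimised structure has lengths of 2.33 Å for C2-C4 and 2.56 Å for C1-C6 at the transition state of the substituted carbon at substituted carbon path. How far have these two come? At the transition state of the substituted carbon at substituted carbon path, C2-C4 and C1-C6 are about equally far along. Now do the same for the rival pairing, which shows lengths of 2.39 Å for C2-C6 and 2.47 Å for C1-C4 at the transition state of the substituted carbon at unsubstituted carbon path. And its progress? C2-C6 and C1-C4 are about equally far along at the transition state of the substituted carbon at unsubstituted carbon path. Where on the reaction path do you find these saddle points? The transition state is early in both paths.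

Return to the energies and ask how wide the gap is. The barrier in electronic energy above the separated molecules at ωB97M-V/def2-TZVP//B3LYP-D3(BJ)/def2-SVP in the gas phase of the substituted carbon at substituted carbon path and that of the substituted carbon at unsubstituted carbon path lie 1.0 kcal/mol apart, which counts as about the same. The substituted carbon at substituted carbon path and the substituted carbon at unsubstituted carbon path lie too close to name a winner.

What of the two products? The reaction energy in electronic energy between the separate, relaxed molecules of the two sides at ωB97M-V/def2-TZVP//B3LYP-D3(BJ)/def2-SVP in the gas phase on the substituted carbon at unsubstituted carbon path, -74.4 kcal/mol, and that on the substituted carbon at substituted carbon path, -74.8 kcal/mol, are about the same.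

Next, turn to the charges, beginning with the ends of the molecule that carries N5. The two paths are about the same in the charge on C2 and the charge on C1, all at the transition state. Then look at the atoms of the former double bond. For C4 and C6, the calculation has a charge of 0.18 e on C4 at the transition state of the substituted carbon at substituted carbon path and a charge of -0.37 e on C6. On the rival pairing you read a charge of 0.16 e on C4 at the transition state of the substituted carbon at unsubstituted carbon path and a charge of -0.34 e on C6.

And what do the barriers look like from the method that produced the geometries? The barrier in electronic energy above the separated molecules at B3LYP-D3(BJ)/def2-SVP in the gas phase on the substituted carbon at unsubstituted carbon path, 7.3 kcal/mol, and that on the substituted carbon at substituted carbon path, 6.5 kcal/mol, are about the same.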